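`COC(=O)[C:3]1=[C:1](C(=O)OC)[CH2:6][S:9](=O)(=O)[CH2:7]1`

Trust the drawing, and for now only the drawing. An ester group sits on C1 and a second ester group on C3, the two ring carbons joined by the double bond. Next to C1 stands the methylene carbon C6, next to C3 the methylene carbon C7, and both of these are bonded to S9, which carries two oxygens. That makes a five-membered ring. The reaction as drawn is `COC(=O)[C:3]1=[C:1](C(=O)OC)[CH2:6][S:9](=O)(=O)[CH2:7]1>>COC(=O)[C:3]([C:1](C(=O)OC)=[CH2:6])=[CH2:7].O=[S:9]=O`. As drawn, from left to right, this step is a cheletropic loss of sulfur dioxide from a 3-sulfolene to a diene. Two bonds break, C6-S9 and C7-S9. C1-C3 drops to a single bond. C6-C1 rises to a double bond, and so does C3-C7. The atoms C6, C1, C3 and C7 stay linked as a chain of four carbons.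

What may one infer from that drawing alone? From the structures the forecaster reasoned that a twofold axis would pass through S9 and the midpoint of C1-C3. It reasoned that C6-S9 and C7-S9 would sit in identical surroundings, with no electronic reason for one of them to lead. It expected the two bonds to lengthen together, along a path of a single stage. The forecaster judged that the bonds at the saddle would be stretched moderately while the new double bonds were partly formed, and it concluded that the position would be central. The forecaster assumed that the barrier would be what carbon-sulfur cleavage in a cyclic sulfone typically costs.

Those are claims, and a sceptic checks them against the atoms. Energies are given in electronic energy at B3LYP-D3(BJ)/def2-SVP in the gas phase, unless something else is named, and a barrier is counted from the minimum at the reactant end of the path. By bond order is meant the Wiberg bond order in the IAO basis, by charge the IAO charge.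

How long are C6-S9 and C7-S9 on the way up? 25% into the stretch of the path in which the bonds change, the electronic energy at B3LYP-D3(BJ)/def2-SVP in the gas phase stands at 14.8 kcal/mol above the minimum at the reactant end of the path; C6-S9 is 2.13 Å long (bond order 0.53), C7-S9 is 2.01 Å long (0.61).

Where does the transition state lie? The transition state comes at 46% of the stretch of the path in which the bonds change. The blind forecast that the transition state would be central holds: judged by how far the bond changes have come, the transition state is central.

How high does the saddle stand? The calculation gives a barrier of 21.3 kcal/mol in electronic energy above the minimum at the reactant end of the path at B3LYP-D3(BJ)/def2-SVP in the gas phase. Beside it stands a barrier of 35.1 kcal/mol in electronic energy above the minimum at the reactant end of the path at ωB97M-V/def2-TZVP//B3LYP-D3(BJ)/def2-SVP in the gas phase. For the height, the blind forecast of 32.0 kcal/mol for the barrier in electronic energy above the minimum at the reactant end of the path at B3LYP-D3(BJ)/def2-SVP in the gas phase came out 10.7 kcal/mol too high.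

Do C6-S9 and C7-S9 change together or one after the other? C6-S9 reaches half of its change at 40% of the stretch of the path in which the bonds change, and C7-S9 reaches half of its change at 46% of that stretch. The blind forecast that the two bonds would change together along the path has the numbers leaning against it: they put C6-S9 ahead, though not by enough on every measure for a firm call.

What of the shape of the path? The forecast that the path would run in one stage holds: along the path the bonds change in one stage.

What is left of C6-S9 and C7-S9 past the saddle? 97% into the stretch of the path in which the bonds change, the electronic energy at B3LYP-D3(BJ)/def2-SVP in the gas phase stands at 9.1 kcal/mol above the minimum at the reactant end of the path; C6-S9 is 3.00 Å long (bond order 0.03), C7-S9 is 2.88 Å long (0.05).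

At 97% of that stretch the path is not yet at its end: the energy there lies 11.7 kcal/mol above the minimum at the product end of the path. The step comes out with a reaction energy of -2.6 kcal/mol in electronic energy between the minima at the two ends of the path at B3LYP-D3(BJ)/def2-SVP in the gas phase. A basis as small as def2-SVP describes oxidised sulfur poorly. On the same geometries the more reliable ωB97M-V/def2-TZVP gives this step a reaction energy of +10.3 kcal/mol. In electronic energy the step is therefore uphill, not downhill.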